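`CC(C)(C)[C:1]#[N+:4][CH-:9][CH:8]=[C:6](C)[CH3:10]`

A tert-butyl group sits on C1, the nitrile carbon, and C6, at the far end of the vinyl group, bears two methyl groups, one of them labelled C10, in `CC(C)(C)[C:1]#[N+:4][CH-:9][CH:8]=[C:6](C)[CH3:10]>>CC(C)(C)/[CH:1]=[N:4]/[CH:9]=[CH:8]\[C:6](C)=[CH2:10]`.

As drawn, from left to right, this step is a [1,6] shift of hydrogen from a methyl group, cis to the dipole on the far carbon of the vinyl group, to the nitrile carbon of a C-vinyl nitrile ylide, giving a 2-azatriene.

The reactant carries a formal plus charge on N4 and a formal minus charge on C9. C1 holds no hydrogen, while C9 and C8 bear one hydrogen each, and C8 stands double-bonded to C6. H10 starts on C10 as one of its three hydrogens. The H10-C10 bond breaks, H10 passes to C1, and the H10-C1 bond forms. C1 then bears the former H10 and the tert-butyl group, and its triple bond to nitrogen is drawn as a double bond. C10 becomes a methylene end as C10-C6 rises to a double bond. C6-C8 drops to a single bond, and C8-C9 rises to a double bond. The product is drawn with no formal charges.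

Each barrier stands above the reactant at its lowest located minimum; all barriers rest on electronic energies from B3LYP-D3(BJ)/def2-SVP; the geometries are those optimised in the gas phase, and a solvent model enters by single-point energies on them. From a conductor-like polarizable continuum model of acetonitrile to the SMD (solvation model based on density) continuum model of acetonitrile this step's barrier goes from 14.2 kcal/mol to 14.8 kcal/mol, a shift of +0.6 kcal/mol with the change of model. Taking the 166 counted steps of the class together, eight of ten shifts lie from +0.5 kcal/mol to +0.8 kcal/mol, around a median of +0.6 kcal/mol; this step belongs to those counted and lies within that span. For a further step that belongs to this class, to get the barrier in the SMD model of acetonitrile, add 0.6 kcal/mol to the one in the conductor-like model of acetonitrile; the margin on that is 0.2 kcal/mol (so far does the span reach from its median); that margin is on the change of model alone. For the step at hand, 14.2 kcal/mol plus 0.6 kcal/mol gives 14.8 kcal/mol, the very value computed in the SMD model of acetonitrile, to the tenth; the barrier in the conductor-like model of acetonitrile, left as it is, lies 0.6 kcal/mol from the value computed in the SMD model of acetonitrile.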